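Bonds to make in `C[CH:5]=[N+:4]=[N-:3].C/[N:1]=[CH:9]/CC(F)F>>C[C@H:5]1[N:4]=[N:3][N:1](C)[C@@H:9]1CC(F)F`: C5-C9 and N3-N1. Bonds to break outright: none, as drawn. As drawn, from left to right, this step is a 1,3-dipolar cycloaddition of a diazo compound to an imine. In the diazo compound, C5 carries a methyl group and one hydrogen and is doubly bonded to N4. N4 has the formal plus charge and is doubly bonded to the terminal N3, which has the formal minus charge. The imine has its double bond between C9 and N1. N1 carries a methyl group. C9 carries one hydrogen and a methylene group, and that methylene is attached to a carbon with two fluorines and one hydrogen. Pairing of ends, as drawn: carbon C5 bonds to carbon C9, and terminal nitrogen N3 bonds to imine nitrogen N1. C5-N4 drops to a single bond, and C9-N1 drops to a single bond. New in the product: a five-membered ring, closed by the two new bonds, with both formal charges gone. C5 now bears methyl, hydrogen, N4 and C9; C9 bears the fluorinated chain, hydrogen, N1 and C5; N1 bears methyl, C9 and N3. Note to self: C5 and C9 are both stereocentres in the drawing. In this class two molecules meet at the saddle point; level, geometries and harmonic frequencies: B3LYP-D3(BJ)/def2-SVP; ideal gases, 298.15 K, 1 atm each; barriers count from the separated molecules. To the electronic barrier are added the changes in zero-point energy and thermal enthalpy and the entropy term, which is minus the temperature times the change in entropy. +15.5 kcal/mol: that is the correction of this step, whose barrier is 11.2 kcal/mol in electronic energy and 26.7 kcal/mol in free energy. Two molecules become one unit at the saddle point, so free motion turns into vibration: the entropy term alone comes to +14.6 kcal/mol. 67 steps counted for the class: a median correction of +14.7 kcal/mol, four in five between +13.8 kcal/mol and +15.9 kcal/mol; this step's correction lies inside that range. For a further step of the class: its electronic barrier plus 14.7 kcal/mol, margin 1.2 kcal/mol: enough in at least four of five counted steps. Here: 11.2 kcal/mol plus 14.7 kcal/mol makes 25.9 kcal/mol, against 26.7 kcal/mol computed: 0.8 kcal/mol apart, inside the margin.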